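One bond has to break in `O=[N+]([O-])c1cccc([C@@H:6]2[CH:3]=[C:4](C(F)(F)F)[O:8]2)c1>>O=[N+]([O-])c1cccc(/[CH:6]=[CH:3]/[C:4](C(F)(F)F)=[O:8])c1`: O8-C6, which joins the ring oxygen to the carbon bearing the nitrophenyl group. No bond forms between atoms that stood apart. O8-C4 rises to a double bond, C3-C6 rises to a double bond, and C4-C3 drops to a single bond. C4 keeps the trifluoromethyl group on both sides of the arrow.

Besides the benzene ring, the reactant holds a ring of four atoms, and the product has lost it. The step drawn here, read from left to right, is a four-electron ring opening of a 2H-oxete.

How high is the saddle point on the way from one structure to the other? Energies are given in electronic energy at ωB97M-V/def2-TZVP//B3LYP-D3(BJ)/def2-SVP in the gas phase, unless something else is named, and a barrier is counted from the reactant at its lowest located minimum. For this ring opening the calculation finds a barrier in electronic energy above the reactant at its lowest located minimum at ωB97M-V/def2-TZVP//B3LYP-D3(BJ)/def2-SVP in the gas phase that comes to 21.3 kcal/mol.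

Does that height stay one number when the kind of energy changes? With zero-point energy included, the same saddle point shows a barrier in electronic energy with zero-point energy above the reactant at its lowest located minimum at ωB97M-V/def2-TZVP//B3LYP-D3(BJ)/def2-SVP in the gas phase that comes to 19.9 kcal/mol. In terms of enthalpy, it shows a barrier in enthalpy above the reactant at its lowest located minimum at ωB97M-V/def2-TZVP//B3LYP-D3(BJ)/def2-SVP in the gas phase that comes to 19.8 kcal/mol. The free energy of activation is the difference in free energy between the transition state and the reactant, the quantity that enters the rate constant in transition-state theory. The harmonic treatment yields a barrier in free energy (harmonic, 1 atm) above the reactant at its lowest located minimum at ωB97M-V/def2-TZVP//B3LYP-D3(BJ)/def2-SVP in the gas phase that comes to 20.3 kcal/mol, and the other standard state yields a barrier in free energy (harmonic, 1 M) above the reactant at its lowest located minimum at ωB97M-V/def2-TZVP//B3LYP-D3(BJ)/def2-SVP in the gas phase that comes to 20.3 kcal/mol. Treating the low modes after Grimme gives a barrier in free energy (low modes after Grimme, 1 atm) above the reactant at its lowest located minimum at ωB97M-V/def2-TZVP//B3LYP-D3(BJ)/def2-SVP in the gas phase that comes to 20.0 kcal/mol, and the other standard state then gives a barrier in free energy (low modes after Grimme, 1 M) above the reactant at its lowest located minimum at ωB97M-V/def2-TZVP//B3LYP-D3(BJ)/def2-SVP in the gas phase that comes to 20.0 kcal/mol.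

And what happens to the height when the level of theory changes? The geometries stay as they are, and only the energies on them are taken anew. On the geometries optimised at B3LYP-D3(BJ)/def2-SVP, the saddle point's and those of the minima on both sides, the barrier in electronic energy above the reactant at its lowest located minimum in the gas phase comes to 17.2 kcal/mol at B3LYP-D3(BJ)/def2-SVP, 24.9 kcal/mol at M06-2X/6-31G(d), 21.3 kcal/mol at PBE0-D3(BJ)/def2-SVP, 20.6 kcal/mol at ωB97X-D/6-311+G(d,p) and 21.3 kcal/mol at ωB97M-V/def2-TZVP.

How does each of these stand against the level of the geometries themselves? Taking the functionals in turn, from B3LYP-D3(BJ)/def2-SVP to M06-2X/6-31G(d)//B3LYP-D3(BJ)/def2-SVP the barrier, counted from the reactant at its lowest located minimum, rises by 7.7 kcal/mol; both barriers are in electronic energy in the gas phase. Next, from B3LYP-D3(BJ)/def2-SVP to PBE0-D3(BJ)/def2-SVP//B3LYP-D3(BJ)/def2-SVP the barrier, counted from the reactant at its lowest located minimum, rises by 4.1 kcal/mol; both barriers are in electronic energy in the gas phase. For the remaining comparison, from B3LYP-D3(BJ)/def2-SVP to ωB97X-D/6-311+G(d,p)//B3LYP-D3(BJ)/def2-SVP the barrier, counted from the reactant at its lowest located minimum, rises by 3.4 kcal/mol; both barriers are in electronic energy in the gas phase.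

Where does the step lead? It ends at the open-chain ketone `O=C(/C=C/c1cccc([N+](=O)[O-])c1)C(F)(F)F`. The path has a -32.6 kcal/mol reaction energy in electronic energy between the minima at the two ends of the path at B3LYP-D3(BJ)/def2-SVP in the gas phase. The path has a -27.0 kcal/mol reaction energy in electronic energy between the minima at the two ends of the path at ωB97M-V/def2-TZVP//B3LYP-D3(BJ)/def2-SVP in the gas phase.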